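Question: for the addition `F[C:9]([CH:8]=[CH2:6])=[CH2:5].O=C1C=CC(=O)[CH:7]=[C:1]1Cl>>O=C1C=CC(=O)[C@H:7]2[CH2:6][CH:8]=[C:9](F)[CH2:5][C@@:1]12Cl`, how high is the barrier, how long are the two new bonds at the saddle point, and where along the way does the transition state sit?

The forecaster thought at once of a cycloaddition in which a four-carbon chain adds across a ring double bond. It reasoned that electrons would flow from the chain to the ring compound, because the ring with its two carbonyl groups should take up electrons readily. The forecaster judged that the fluorine on C9 would pull density out of the chain and would give only some of it back. From this the forecaster concluded that the barrier should lie below that of an unactivated pair, but that it should still be a real climb.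

For the two new bonds the forecaster argued from the substituents. It reasoned that the chlorine on C1 should temper the electrophilic character of that carbon, whereas C7 should be the natural site of attack. The forecaster noted that C5 adjoins the fluorinated carbon, and it pictured C6 as the end of a plain vinyl group. The forecaster therefore expected the C6-C7 contact to be the tighter one and the C5-C1 contact to be the wider one. The forecaster reasoned that one bond would be partly made and that the other would still be some way off. It expected a central transition state.

Now the structures as drawn. In the names used from here on, partner A is `[CH2:6]=[CH:8][C:9](=[CH2:5])F`, which bears C5, C6, C8 and C9, and partner B is `O=C1C=CC(=O)[C:1](Cl)=[CH:7]1`, which bears C1 and C7. C6-C7 forms and C5-C1 forms. The product `O=C1C=CC(=O)[C@:1]2(Cl)[CH2:5][C:9](F)=[CH:8][CH2:6][C@H:7]12` has two fused six-membered carbon rings. In the drawing C8-C9 rises to a double bond, while C5-C9, C6-C8 and C1-C7 drop to single bonds. At the endo saddle point the reacting atoms form a ring of six atoms, and the path has a single stage.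

The geometry comes next. The optimised saddle point has C6-C7 measuring 2.09 Å at the transition state. The forecast of 2.15 Å for C6-C7 is 0.06 Å longer than the calculated value and counts as a hit. The other contact is C5-C1 measuring 2.36 Å. On this second distance, the forecast of 2.45 Å for C5-C1 is 0.09 Å longer than the calculated value and counts as a hit.

An energy needs a convention: unless something else is named, an energy here is an electronic energy with zero-point energy at ωB97M-V/def2-TZVP on geometries from B3LYP-D3(BJ)/def2-SVP in the gas phase, and a barrier is counted from the separated molecules. A split of the climb into parts is available, and the 22.5 kcal/mol of electronic energy to distort partner A, the 12.1 kcal/mol of electronic energy to distort partner B and the electronic interaction energy of -25.3 kcal/mol between them add up to the barrier of 9.3 kcal/mol in electronic energy above the separated molecules at B3LYP-D3(BJ)/def2-SVP in the gas phase. At the reference level the calculation gives a barrier of 17.2 kcal/mol in electronic energy with zero-point energy above the separated molecules at ωB97M-V/def2-TZVP//B3LYP-D3(BJ)/def2-SVP in the gas phase. The blind forecast of 14.0 kcal/mol for the barrier in electronic energy with zero-point energy above the separated molecules at ωB97M-V/def2-TZVP//B3LYP-D3(BJ)/def2-SVP in the gas phase lies 3.2 kcal/mol under the calculated value.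

What remains is the place of the saddle point along the way. A word on the scale: bond orders are Wiberg bond orders in the IAO basis, at B3LYP-D3(BJ)/def2-SVP. On that scale C6-C7 stands at 43% of its change in bond order at the transition state, and C5-C1 stands at 30% of its change in bond order. For the pair, the two forming bonds have made 37% of their change in bond order on average. As to the position, the blind forecast that the transition state would be central does not hold: this is an early transition state.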